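Student: How high is the barrier when these two molecules close a ring, and what does the saddle point look like?

Let me start with how a forecaster who saw only the drawn structures went about it. The forecaster thought at once of a ring closure in which both new bonds would be made in the same event. Before I go on, some names: partner A is `[CH2:3]=[CH:9]/[CH:2]=[CH:7]/Cl`, which bears C2, C3, C7 and C9, and partner B is `C/[CH:4]=[CH:8]/C#N`, which bears C4 and C8. From the drawing, C3-C8 forms and C7-C4 forms, while C9-C2 rises to a double bond and C3-C9, C2-C7 and C4-C8 drop to single bonds. C7 bears the chlorine, C3 is a methylene end, C4 bears the methyl group and C8 bears the cyano group. The product `C[C@H]1[C@@H](Cl)C=CC[C@@H]1C#N` is a six-membered carbon ring.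

On the barrier, the forecaster reasoned that a lone cyano group would help the alkene partner only somewhat, and that the methyl group on C4 would push electron density back. It thought the chlorine on C7 would give through its lone pair and take through the sigma frame, so that the four-carbon partner should be neither enriched nor depleted. The forecaster expected the meeting of two substituted carbons at C7 and C4 to add to the cost, and it expected the exo arrangement to add to it as well. The forecaster concluded that the barrier should lie somewhat above that of the unsubstituted parent case.

On the lengths, the forecaster pictured two effects pulling against each other. It reasoned that C4 would be the electrophilic end of the alkene and should bond more readily, while C8 was expected to carry the developing charge. Against that, the forecaster argued that the substituents on C7 and C4 would push these carbons apart, whereas C3 would approach C8 unhindered. It expected the two effects to cancel for the greater part, with C7-C4 guessed a little the shorter of the two. With the ring pictured as partly made, the forecaster judged that the transition state would sit centrally between the two sides.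

Now to the calculation, geometry before energy. The reacting atoms form a ring of six at the exo saddle point, and the path runs in one stage. At the methylene end, the optimised structure has a C3-C8 distance of 2.32 Å at the transition state. The forecast of 2.30 Å for C3-C8 came out 0.02 Å too short, which counts as a hit. At the chlorine-bearing end stands a C7-C4 distance of 2.16 Å. For this second contact, the forecast of 2.25 Å for C7-C4 came out 0.09 Å too long, which counts as a hit. Both contacts can be set against the finished ring, which has a C3-C8 distance of 1.56 Å at the product end of the path and a C7-C4 distance of 1.55 Å.

Next, what does it cost to get there? A word on conventions is due: what follows is electronic energy at ωB97M-V/def2-TZVP on geometries from B3LYP-D3(BJ)/def2-SVP in the gas phase wherever nothing else is named, with each barrier counted from the separated molecules. Bending the two molecules is the price, and the electronic distortion energy of partner A at B3LYP-D3(BJ)/def2-SVP in the gas phase, 20.7 kcal/mol, is larger than that of partner B, 11.6 kcal/mol. Set against that price is an electronic interaction energy of -18.2 kcal/mol between the two distorted partners at the transition state at B3LYP-D3(BJ)/def2-SVP in the gas phase. On the geometry's own method this leaves a barrier in electronic energy above the separated molecules at B3LYP-D3(BJ)/def2-SVP in the gas phase that comes to 14.0 kcal/mol. The energy refined on that geometry yields a barrier in electronic energy above the separated molecules at ωB97M-V/def2-TZVP//B3LYP-D3(BJ)/def2-SVP in the gas phase that comes to 20.2 kcal/mol. The blind forecast of 23.0 kcal/mol for the barrier in electronic energy above the separated molecules at ωB97M-V/def2-TZVP//B3LYP-D3(BJ)/def2-SVP in the gas phase came out 2.8 kcal/mol too high. On the far side of the saddle point the ring closure ends with a -44.6 kcal/mol reaction energy in electronic energy between the separate, relaxed molecules of the two sides at ωB97M-V/def2-TZVP//B3LYP-D3(BJ)/def2-SVP in the gas phase.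

What remains is how much bonding exists at the saddle point. For that you need to know that the bond orders are of Wiberg's kind, in the IAO basis and the charges are IAO charges, at B3LYP-D3(BJ)/def2-SVP. The two new contacts appear as C3-C8 with a bond order of 0.33 at the transition state and C7-C4 with a bond order of 0.39. Put as progress, on average the two forming bonds stand at 37% of their change in bond order. As for where the saddle point lies along the way, the blind forecast that the transition state would be central does not hold: this is an early transition state.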